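Student: In this reaction, `CC(=O)N1[CH2:4][CH:8]=[C:2](c2ccc(C)cc2)[CH2:7]1>>CC(=O)n1[cH:4][cH:8][c:2](-c2ccc(C)cc2)[cH:7]1.[H][H]`, where does the transition state lie, and do the bonds change together or one after the other?

Tutor: Let us take it slowly and begin at the reactant end, with `CC(=O)N1[CH2:4][CH:8]=[C:2](c2ccc(C)cc2)[CH2:7]1`, reading the drawing atom by atom. The ring has five atoms: a nitrogen and four carbons. The nitrogen carries the acetyl group, and it is bonded to C4 and to C7. Each of those two carbons bears two hydrogens; on C4 one of them is H4, and on C7 one of them is H7. Between C4 and C7 stand C8 and C2, joined by the double bond of the ring, and C2 carries the tolyl group. On the other side of the arrow stand `CC(=O)n1[cH:4][cH:8][c:2](-c2ccc(C)cc2)[cH:7]1` and `[H][H]`. The acetyl group and the tolyl group stay where they are, and each of C4 and C7 keeps one hydrogen.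

As drawn, from left to right, this step is a loss of dihydrogen from a five-membered ring (a 1,4-elimination across the ring).

Now read off the bonds. H4-C4 breaks, C7-H7 breaks, and H4-H7 forms. Within the ring, C4-C8 rises to a double bond, C2-C7 rises to a double bond, and C8-C2 drops to a single bond. Both of your questions get their answers as we walk along the path, so we need two conventions. For the energies, unless the sentence names something else, read every energy as electronic energy at B3LYP-D3(BJ)/def2-SVP in the gas phase and every barrier as measured from the minimum at the reactant end of the path. For the bonds, by bond order is meant the Wiberg bond order in the IAO basis.

Keep your eye on H4 and H7, and on C4 and C7, the carbons that carry them. In the calculation, the point at 7% of the stretch of the path in which the bonds change has an electronic energy at B3LYP-D3(BJ)/def2-SVP in the gas phase of 34.7 kcal/mol above the minimum at the reactant end of the path, with 1.57 Å for H4-H7 (bond order 0.06), 1.23 Å for H4-C4 (0.83), 1.22 Å for C7-H7 (0.84).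

Where does the transition state lie? The transition state lies at 37% of the stretch of the path in which the bonds change.

How high is the climb to it? The calculation gives a barrier of 58.2 kcal/mol at B3LYP-D3(BJ)/def2-SVP in the gas phase, in electronic energy, above the minimum at the reactant end of the path. Beside it stands a barrier of 60.8 kcal/mol at ωB97M-V/def2-TZVP//B3LYP-D3(BJ)/def2-SVP in the gas phase, in electronic energy, above the minimum at the reactant end of the path.

How do H4-C4 and C7-H7 compare at that saddle point? H4-C4 and C7-H7 are about equally far along at the transition state.

And where does the transition state stand on the way from one side to the other? Early or late is judged here by the bond orders: on average the three forming and breaking bonds have come 46% of their way at the transition state (early under 40%, late over 60%), which makes it central; the place on the way, in per cent of the stretch, is a second measure.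

Now your second question: do the bonds change together or one after the other? Along the path H4-C4 and C7-H7 change together. Along the path H4-C4 and H4-H7 change together, and along the path C7-H7 and H4-H7 change together.

Stay with the pair H4 and H7 beyond the saddle point, and with C4 and C7 as well. Further along, the point at 76% of the stretch of the path in which the bonds change has an electronic energy at B3LYP-D3(BJ)/def2-SVP in the gas phase of 40.0 kcal/mol above the minimum at the reactant end of the path, with 0.78 Å for H4-H7 (bond order 0.86), 1.92 Å for H4-C4 (0.09), 1.90 Å for C7-H7 (0.10).

The path goes on beyond the point at 76% of that stretch: the energy there is still 24.8 kcal/mol above the minimum at the product end of the path. For the step as drawn, the calculation gives a reaction energy of 15.2 kcal/mol at B3LYP-D3(BJ)/def2-SVP in the gas phase, in electronic energy, between the minima at the two ends of the path.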